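`CC[O:5][C@:9]1(CO[Si](C)(C)C)[N:4]=[N:8]1`

Look at what hangs on the ring carbon of this diazirine. C9 carries an ethoxy group, bonded through O5, and a methylene carbon that bears a trimethylsilyl ether oxygen; that ether oxygen stands two bonds from C9, and its silicon stands three bonds from C9. The reaction as drawn is `CC[O:5][C@:9]1(CO[Si](C)(C)C)[N:4]=[N:8]1>>CC[O:5][C:9]CO[Si](C)(C)C.[N:4]#[N:8]`. As drawn, from left to right, this step is a loss of dinitrogen from a diazirine to a carbene.

The starting material, `CC[O:5][C@:9]1(CO[Si](C)(C)C)[N:4]=[N:8]1`, has a three-membered ring made of C9, N4 and N8, with a double bond between the two nitrogens. C9 has four neighbours, two of them the ring nitrogens, and carries no hydrogen. The right-hand side holds two separate molecules. One is the carbene `CC[O:5][C:9]CO[Si](C)(C)C`, in which C9 has two neighbours: O5 of the ethoxy group and the methylene carbon. The other is dinitrogen, `[N:4]#[N:8]`, in which N4 and N8 are joined by a triple bond and have no link to carbon. C9-N4 and C9-N8 both break, and the ring is gone. No new bond joins two atoms that stand unbonded on the left-hand side.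

By reaction energy is meant the difference between the separate, relaxed molecules of the two sides; both levels are run on one set of geometries, from B3LYP-D3(BJ)/def2-SVP; electronic energies in the gas phase are used throughout. This step's reaction energy is 4.6 kcal/mol at B3LYP-D3(BJ)/def2-SVP and -0.8 kcal/mol at ωB97M-V/def2-TZVP; the shift is -5.4 kcal/mol; the two levels give the reaction energy opposite signs. For this class (107 counted steps), the same change of level shifts the reaction energy by -6.2 kcal/mol in the median, by -6.8 kcal/mol to -5.3 kcal/mol in eight of ten; among those counted, this step lies inside that span. As to a further step of the class, take 6.2 kcal/mol off the value at B3LYP-D3(BJ)/def2-SVP, and the result estimates that step's reaction energy at ωB97M-V/def2-TZVP, give or take 0.9 kcal/mol, as far as that span reaches from the median; it is the shift's spread that the margin measures: how near either level comes to the true value is another matter. Applied to this step, the rule turns 4.6 kcal/mol into -1.6 kcal/mol (less 6.2 kcal/mol); the value computed at ωB97M-V/def2-TZVP is -0.8 kcal/mol, 0.8 kcal/mol away, inside the margin.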